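Which bonds have to be made and broken in `C[C:5]1(C)[CH:4]=[CH:6][C:7](Oc2ccccc2)=[CH:8][S:1]1>>C[C:5](C)=[CH:4]/[CH:6]=[C:7](/Oc1ccccc1)[CH:8]=[S:1]`?

The step drawn here, read from left to right, is a six-electron ring opening of a 2H-thiopyran, in which the bond from sulfur to the saturated ring carbon breaks, to an open-chain thiocarbonyl compound with a cis middle double bond.

S1-C5 is the bond that breaks. No new bond joins two atoms that stand apart in the reactant.

What does the reactant look like? It is a six-membered ring of one sulfur atom and five carbon atoms. Starting from S1, the ring runs through C8, C7, C6 and C4 to C5, which is joined back to S1. C7-C8 and C4-C6 are its double bonds as drawn, and S1 has a single bond to each of its two neighbours.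

What becomes of the other bonds of the ring? S1-C8 rises to a double bond. C5-C4 rises to a double bond, and C6-C7 rises to a double bond. C4-C6 drops to a single bond, and C7-C8 drops to a single bond.

What is the product? It is an open chain of the same atoms, running S1, C8, C7, C6, C4, C5. S1 stands at one end of this chain with C8 as its one partner.

What sits at the reacting atoms? C5 carries two methyl groups. C7 carries a phenoxy group, bonded through its oxygen atom. C4, C6 and C8 carry one hydrogen atom each, and S1 carries no substituent.

The geometries come from B3LYP-D3(BJ)/def2-SVP and stay the same at both levels; reaction energies are differences between the reactant and the product, each at its lowest located minimum; all energies are electronic energies in the gas phase. The reaction energy of this step is 7.7 kcal/mol at B3LYP/def2-SVP, 11.8 kcal/mol at B3LYP-D3(BJ)/def2-SVP; that is a shift of +4.1 kcal/mol. In this class, with 290 steps counted, the same change of level shifts the reaction energy by +2.7 kcal/mol in the median, by +1.4 kcal/mol to +4.0 kcal/mol in eight of ten; among those counted, this step lies over that span. Given a further step of the class, the class's rule gives that step's reaction energy at B3LYP-D3(BJ)/def2-SVP as the one at B3LYP/def2-SVP plus 2.7 kcal/mol, with a margin of 1.3 kcal/mol, as far as that span reaches from the median; the margin tells how well the one level can stand in for the other in this class, not how accurate either is. Applied to this step, the rule turns 7.7 kcal/mol into 10.4 kcal/mol (plus 2.7 kcal/mol); at B3LYP-D3(BJ)/def2-SVP the calculation gives 11.8 kcal/mol, 1.4 kcal/mol away, outside the margin. This step's reaction energy is better taken from ωB97M-V/def2-TZVP, which on the same geometries gives +19.3 kcal/mol.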